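Here is the step: `[Pd+:1]<-1([C@H:3](C(OC)=O)[CH2:4]c2ccc(cc2)-c2nnc(o2)-c2cn3c(n2)cccc3)<-[P:2](c2ccccc2)(CCC[P:6]1(c1ccccc1)c1ccccc1)c1ccccc1>>[PdH+:1]<-1<-2(<-[P:6](CCC[P:2]1(c1ccccc1)c1ccccc1)(c1ccccc1)c1ccccc1)<-[CH:3](C(OC)=O)=[CH:4]2c1ccc(cc1)-c1oc(nn1)-c1nc2ccccn2c1`. Walk in from the far end: the fused imidazopyridine leads through an oxadiazole ring and a benzene ring to C4, which carries H4, and C3 beside it holds a methyl ester and sits on Pd1. The step is the loss of a beta hydrogen from a cationic palladium alkyl to the metal. Arrows mark atoms through which ligands lend electrons to the metal, and arrows from neighbouring carbons stand together for one side-on hold. What else sits on the metal? The ligands on Pd1 at the start include bis(diphenylphosphino)propane. At the start H4 and C4 are held by Pd1 in an agostic contact that is not drawn. By the drawing, Pd1-H4 forms, and C4-H4 breaks; C4 joins Pd1 as part of the bound alkene. The complex holds a single positive charge in all, and no counterion was included. The source of both geometries and energies is a neural network potential, OrbMol v2.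

The forecaster was given the kind of step, the drawing and a short note on the start, and no number. It reasoned that the agostic start had already paid for most of the stretching of C4-H4, leaving only a short slide of H4 onto Pd1 in a compact cyclic arrangement, and it took the barrier to be small. It judged that the chelating diphosphine, wide in bite and bulky, held a rigid square plane but put H4 opposite P6, where a hydride sat uneasily against a strong phosphine donor; that made the product uphill and pushed the saddle point toward the product side. It thought the ester on C3 strengthened Pd1-C3, made the metal more electrophilic and helped stabilise the olefin hydride by making the alkene a better acceptor. It saw the aryl group on C4 carrying the partial positive charge as the hydride left and weakening C4-H4, while the same help also strengthened the agostic start somewhat. Weighing these, it settled on a small barrier, with Pd1-H4 almost a full hydride bond at the transition state, a little longer than its final value, and C4-H4 well stretched.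

How far has H4 travelled? C4-H4 is 1.17 Å in the reactant form and 1.68 Å in the transition state. At the saddle point Pd1-H4 is 1.59 Å, in the product form 1.55 Å. On Pd1-H4 in the transition state the forecaster gave 1.62 Å, which is 0.03 Å too long. The guess of 1.50 Å for C4-H4 at the transition state ended up 0.18 Å too short. What happens to the rest of the metal's hold? Pd1-C4 goes from 2.32 Å in the reactant form to 2.26 Å at the transition state. Pd1-C3 runs from 2.06 Å in the reactant form to 2.16 Å at the saddle and to 2.32 Å in the product form. At the saddle point C3-C4 measures 1.41 Å; it is 1.50 Å in the reactant form and 1.36 Å in the product form. In the reactant form Pd1-P6 is 2.24 Å, at the saddle point 2.32 Å, in the product form 2.39 Å. In the reactant form Pd1-P2 is 2.33 Å, at the saddle point 2.29 Å, in the product form 2.25 Å. On Pd1, C3 lies opposite P2 at the start and the former H4 opposite P6 at the end; forms with the ligands rearranged were not computed. At the end the two groups on the bound alkene stand on opposite sides of the double bond.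

What does the climb cost? OrbMol v2 was fitted to ωB97M-V/def2-TZVPD, and a small network taught at this level on like steps corrected its electronic energies. Electronic energies include no zero-point energy, while a hydrogen moves in this step. Numbers mean gas-phase electronic energy, counted from the first minimum. The path passes over a saddle point 4.4 kcal/mol above the start. The path was traced from a single initial conformer. The forecast of 5.0 kcal/mol for the barrier lay 0.6 kcal/mol too high. The end minus the start comes to 0.6 kcal/mol, and the two count as level.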